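Two bonds to make and two to break in `C[Si](C)(C)[C:1]1=[CH:9][CH:3]=[CH:11][CH2:4][CH2:8]1.[CH:10]#[CH:7]>>C[Si](C)(C)[c:1]1[cH:9][cH:3][cH:11][cH:4][cH:8]1.[CH2:10]=[CH2:7]`: H4-C10 and H8-C7 form, H4-C4 and C8-H8 break. Reading the left side: the ring is six-membered, C1 carries the trimethylsilyl group, C1-C9 and C3-C11 are its two double bonds, and C4 and C8 are neighbouring saturated carbons, each giving up one hydrogen. H4 goes from C4 to C10, and H8 goes from C8 to C7. C10-C7 is a triple bond on the left and a double bond on the right. The ring changes as well: C4-C8, C4-C11, C8-C1 and C9-C3 gain double-bond character, and the ring on the right is a benzene ring carrying the silyl group on C1.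

The step drawn here, read from left to right, is a transfer of two hydrogens from a cyclohexadiene to an alkyne, drawn as one step.

The saddle point and the minima on both sides were optimised at B3LYP-D3(BJ)/def2-SVP in gas phase; every other level in these notes is a single point on those structures. Open questions for later me: how high does the saddle point stand over the separated molecules, what is the reaction energy, and how far do these two numbers differ from level to level?

For these notes, energies are given in electronic energy at B3LYP-D3(BJ)/def2-SVP in the gas phase and a barrier is counted from the separated molecules, unless something else is named. Starting from the geometry's own level, the step faces a 22.3 kcal/mol barrier at B3LYP-D3(BJ)/def2-SVP in the gas phase, in electronic energy, above the separated molecules. Its overall balance is a reaction energy of -54.5 kcal/mol at B3LYP-D3(BJ)/def2-SVP in the gas phase, in electronic energy, between the separate, relaxed molecules of the two sides.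

Keeping the basis set and switching the dispersion term off, the calculation has a 27.6 kcal/mol barrier at B3LYP/def2-SVP//B3LYP-D3(BJ)/def2-SVP in the gas phase, in electronic energy, above the separated molecules. The overall balance comes out as a reaction energy of -55.0 kcal/mol at B3LYP/def2-SVP//B3LYP-D3(BJ)/def2-SVP in the gas phase, in electronic energy, between the separate, relaxed molecules of the two sides. At B3LYP-D3(BJ)/def2-SVP, in electronic energy, the D3(BJ) dispersion term lowers the barrier, counted from the separated molecules, by 5.3 kcal/mol.

Back with the dispersion term, now on a second basis set, this step has a 24.3 kcal/mol barrier at B3LYP-D3(BJ)/6-31G(d)//B3LYP-D3(BJ)/def2-SVP in the gas phase, in electronic energy, above the separated molecules. Its overall balance reads as a reaction energy of -55.4 kcal/mol at B3LYP-D3(BJ)/6-31G(d)//B3LYP-D3(BJ)/def2-SVP in the gas phase, in electronic energy, between the separate, relaxed molecules of the two sides. In electronic energy in the gas phase, the change from B3LYP-D3(BJ)/def2-SVP to B3LYP-D3(BJ)/6-31G(d)//B3LYP-D3(BJ)/def2-SVP raises the barrier, counted from the separated molecules, by 2.0 kcal/mol.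

Next functional, two basis sets, taken in turn; on the first of them the step has a 31.0 kcal/mol barrier at M06-2X/6-31G(d)//B3LYP-D3(BJ)/def2-SVP in the gas phase, in electronic energy, above the separated molecules. For the whole step that comes with a reaction energy of -51.0 kcal/mol at M06-2X/6-31G(d)//B3LYP-D3(BJ)/def2-SVP in the gas phase, in electronic energy, between the separate, relaxed molecules of the two sides. In electronic energy in the gas phase, the change from B3LYP-D3(BJ)/def2-SVP to M06-2X/6-31G(d)//B3LYP-D3(BJ)/def2-SVP raises the barrier, counted from the separated molecules, by 8.7 kcal/mol. Moving on to the second basis set, the saddle point stands at a 32.8 kcal/mol barrier at M06-2X/def2-TZVP//B3LYP-D3(BJ)/def2-SVP in the gas phase, in electronic energy, above the separated molecules. The two sides are then separated by a reaction energy of -49.1 kcal/mol at M06-2X/def2-TZVP//B3LYP-D3(BJ)/def2-SVP in the gas phase, in electronic energy, between the separate, relaxed molecules of the two sides. In electronic energy in the gas phase, the change from B3LYP-D3(BJ)/def2-SVP to M06-2X/def2-TZVP//B3LYP-D3(BJ)/def2-SVP raises the barrier, counted from the separated molecules, by 10.5 kcal/mol.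

One more functional remains, back on the basis set of the optimisation, and there the step has a 27.5 kcal/mol barrier at ωB97X-D/def2-SVP//B3LYP-D3(BJ)/def2-SVP in the gas phase, in electronic energy, above the separated molecules. The whole step comes with a reaction energy of -52.6 kcal/mol at ωB97X-D/def2-SVP//B3LYP-D3(BJ)/def2-SVP in the gas phase, in electronic energy, between the separate, relaxed molecules of the two sides. In electronic energy in the gas phase, the change from B3LYP-D3(BJ)/def2-SVP to ωB97X-D/def2-SVP//B3LYP-D3(BJ)/def2-SVP raises the barrier, counted from the separated molecules, by 5.2 kcal/mol.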